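A: Begin with what the forecaster had in front of it. It could see the structures, the bonds that change, the level, the medium and what was asked, and it could see no number of the calculation. The step as drawn is `N#Cc1cccc(-[n:8]2[n:1][n:7][c:3](-c3ccccc3)[n:4]2)c1>>N#Cc1cccc([N-:8][N+:4]#[C:3]c2ccccc2)c1.[N:1]#[N:7]`. As drawn, from left to right, this step is a loss of dinitrogen from a 2,5-disubstituted tetrazole to a nitrile imine.

B: Read me the ring before anything else.

A: It has five atoms: N8, N1, N7, C3 and N4, in that order around the ring. N8 carries the cyanophenyl group, with the cyano group in the meta position, and C3 carries a plain phenyl group.

B: Which bonds go?

A: Two bonds break, C3-N7 and N8-N1. N1 and N7 leave as dinitrogen. The fragment that stays has N4 between N8 and C3, with a negative charge drawn on N8 and a positive one on N4.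

B: What did the forecaster make of the cost?

A: The forecaster reasoned that the price would be the opening of the ring and the loss of two ring bonds. It expected part of that price to be repaid by the triple bond developing between N1 and N7. It expected the phenyl group to stabilise the carbon end of the new dipole through conjugation. It also expected the cyano group to stabilise the negative charge developing on N8. Both effects should lower the barrier somewhat.

B: And the two bonds at the saddle point?

A: The forecaster assumed that they would break unevenly. It judged C3-N7 to be the weaker partner and expected it to be stretched further than N8-N1, because phenyl conjugation should help that cleavage most.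

B: And the look of the transition state?

A: The forecaster reasoned that a clearly uphill step should give a transition state resembling the products, and it expected a late saddle point.

B: Now the calculation. How high does it go?

A: Barriers are counted from the minimum at the reactant end of the path; unless something else is named they are given in electronic energy, in the gas phase, at ωB97M-V/def2-TZVP//B3LYP-D3(BJ)/def2-SVP. The step comes with a reaction energy of 17.8 kcal/mol in electronic energy between the minima at the two ends of the path at ωB97M-V/def2-TZVP//B3LYP-D3(BJ)/def2-SVP in the gas phase.

B: And the barrier, across the methods?

A: Keeping the structures of the saddle point and of the minima on both sides as B3LYP-D3(BJ)/def2-SVP gave them, the barrier in electronic energy above the minimum at the reactant end of the path in the gas phase is 36.8 kcal/mol at B3LYP-D3(BJ)/def2-SVP, 36.2 kcal/mol at B3LYP/6-31G(d), 33.1 kcal/mol at B3LYP-D3(BJ)/def2-TZVP, 45.9 kcal/mol at M06-2X/6-31G(d) and 45.0 kcal/mol at ωB97M-V/def2-TZVP. The blind forecast of 38.0 kcal/mol for the barrier in electronic energy above the minimum at the reactant end of the path at ωB97M-V/def2-TZVP//B3LYP-D3(BJ)/def2-SVP in the gas phase was 7.0 kcal/mol too low.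

B: Take C3-N7 next. What are its lengths?

A: Along the path the calculation has a C3-N7 distance of 1.37 Å at the reactant end of the path and then a C3-N7 distance of 1.78 Å at the transition state. The forecast of 2.05 Å for C3-N7 was 0.27 Å too long.

B: And N8-N1?

A: The optimised structures have an N8-N1 distance of 1.33 Å at the reactant end of the path and then an N8-N1 distance of 2.23 Å at the transition state. The forecast of 1.90 Å for N8-N1 was 0.33 Å too short.

B: What can the bonds themselves tell us at the saddle point?

A: The charges are IAO charges and the bond orders are of Wiberg's kind, in the IAO basis, at B3LYP-D3(BJ)/def2-SVP. The breaking pair comes in with a bond order of 0.52 for C3-N7 at the transition state and a bond order of 0.28 for N8-N1. Next to these stand a bond order of 1.85 for C3-N4 and a bond order of 2.55 for N1-N7.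

B: Set against the whole change from end to end?

A: C3-N7 stands at 60% of its change in bond order, and N8-N1 stands at 78% of its change in bond order. On average the two breaking bonds stand at 69% of their change in bond order.

B: And the atoms that depart?

A: The path takes them through a charge of -0.20 e on N7 at the reactant end of the path and then a charge of -0.04 e on N7 at the transition state. Its neighbour has a charge of -0.10 e on N1 at the reactant end of the path and then a charge of -0.02 e on N1 at the transition state.

B: What of the sequence?

A: Along the path C3-N7 lags behind N8-N1, and the path has a single stage.

B: Where on the path does the saddle point stand, then?

A: The blind forecast that the transition state would be late holds: the saddle point is late.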